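Notes to self: the dipole and the ketone, two ways of adding.

Start with the drawing. `FC(F)[C:6]#[N+:5][S-:8]` has a difluoromethyl group on C6. C6 is triple-bonded to N5, which holds the formal plus, and S8 sits on the other side of N5 with the formal minus. S8 has N5 as its one neighbour, and C6 has N5 and the difluoromethyl carbon. `C1CC[C:9](=[O:4])C1` is cyclopentanone: C9 is the carbonyl carbon, a ring member with two methylene neighbours, and O4 is the carbonyl oxygen. So the dipole brings two ends, C6 and S8, and the ketone brings two atoms, C9 and O4. There are two ways to pair them.

One pairing joins C9 to C6 and O4 to S8: `FC(F)[C:6]#[N+:5][S-:8].C1CC[C:9](=[O:4])C1>>FC(F)[C:6]1=[N:5][S:8][O:4][C:9]12CCCC2`. Here C6-C9 forms and S8-O4 forms.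

The carbon to dipole carbon path: this way round is one of two ways in which these two partners could add; calculation alone does not settle which way such partners take in an experiment.

The carbon to dipole sulfur path swaps the partners: `FC(F)[C:6]#[N+:5][S-:8].C1CC[C:9](=[O:4])C1>>FC(F)[C:6]1=[N:5][S:8][C:9]2(CCCC2)[O:4]1`. Here C6-O4 forms and S8-C9 forms. C6-N5 is drawn triple in the dipole and double in each product, and the carbon-oxygen bond of the ketone drops to a single bond. Each drawn product has a five-membered ring holding nitrogen and sulfur, joined at a spiro carbon to the cyclopentane ring. In one product that ring contains a sulfur-oxygen link, in the other a sulfur-carbon link.

Open points. How far have the forming bonds come at each transition state? How evenly do they form? How high is each barrier? Where do the two transition states differ?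

Convention for the atoms and bonds below: the charges are IAO charges and the bond orders are of Wiberg's kind, in the IAO basis, at B3LYP-D3(BJ)/def2-SVP.

Where do the saddle points sit? The transition state is early in both paths.

Take the carbon to dipole carbon path. Here on average the two forming bonds stand at 38% of their change in bond order at the transition state of the carbon to dipole carbon path. Its optimised saddle point has a synchronicity of 0.83 at the transition state of the carbon to dipole carbon path.

Now the carbon to dipole sulfur path. The computed structure has a synchronicity of 0.95 at the transition state of the carbon to dipole sulfur path, and on average the two forming bonds stand at 34% of their change in bond order at the transition state of the carbon to dipole sulfur path. Which of its two new bonds has come further? C6-O4 and S8-C9 are about equally far along at the transition state of the carbon to dipole sulfur path.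

Now the heights, with the convention for every energy below: unless something else is named, an energy here is an electronic energy at ωB97M-V/def2-TZVP on geometries from B3LYP-D3(BJ)/def2-SVP in the gas phase, and a barrier is counted from the separated molecules.

In the calculation, going from the carbon to dipole sulfur path to the carbon to dipole carbon path raises the barrier in electronic energy above the separated molecules at ωB97M-V/def2-TZVP//B3LYP-D3(BJ)/def2-SVP in the gas phase by 14.7 kcal/mol, from 6.4 kcal/mol to 21.1 kcal/mol.

Verdict on these barriers: the carbon to dipole sulfur path is favoured over the carbon to dipole carbon path, of the paths computed.

For the two products, the reaction energy in electronic energy between the separate, relaxed molecules of the two sides at ωB97M-V/def2-TZVP//B3LYP-D3(BJ)/def2-SVP in the gas phase on the carbon to dipole carbon path, -31.4 kcal/mol, is higher than that on the carbon to dipole sulfur path, -43.7 kcal/mol.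

A second pair of barriers belongs beside these: the barrier in electronic energy above the separated molecules at B3LYP-D3(BJ)/def2-SVP in the gas phase on the carbon to dipole carbon path, 16.8 kcal/mol, is higher than that on the carbon to dipole sulfur path, 3.5 kcal/mol.

What sets the two transition states apart? Start with how far the forming bonds have come: the mean share of their change in bond order that the two forming bonds have made at the transition state of the carbon to dipole sulfur path, 34%, and that at the transition state of the carbon to dipole carbon path, 38%, are about the same.

On how evenly they form, the synchronicity at the transition state of the carbon to dipole carbon path, 0.83, is smaller than that at the transition state of the carbon to dipole sulfur path, 0.95.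

Then the atoms, one side of the fork at a time. On the ketone side the calculation has C9 with a charge of 0.28 e at the transition state of the carbon to dipole carbon path and O4 with a charge of -0.45 e. The other path has C9 with a charge of 0.34 e at the transition state of the carbon to dipole sulfur path and O4 with a charge of -0.40 e.

On the dipole side, sulfur comes next: the charge on S8 at the transition state of the carbon to dipole carbon path, 0.29 e, is more positive than that at the transition state of the carbon to dipole sulfur path, -0.05 e.

At the carbon end of the dipole, the charge on C6 at the transition state of the carbon to dipole carbon path, 0.03 e, is more negative than that at the transition state of the carbon to dipole sulfur path, 0.19 e.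

Does the charge on C6 at the transition state go along with the barrier?

In this pair the lower barrier in electronic energy above the separated molecules at ωB97M-V/def2-TZVP//B3LYP-D3(BJ)/def2-SVP in the gas phase goes with the more positive charge on C6 at the transition state.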